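Seeing `C(NC(=O)c1c([c:2]([cH:5][c:4](S(=O)(=O)NC)[cH:11]1)[O:7][CH2:3][CH:10]=[CH2:1])O)c1ccc(F)cc1>>[C:4]1(=[CH:11]C(=C(O)[C:2]([C@@H:5]1[CH2:1][CH:10]=[CH2:3])=[O:7])C(=O)NCc1ccc(cc1)F)S(NC)(=O)=O`, the forecaster thought of the ring above all. The drawing shows the Claisen rearrangement of an allyl aryl ether. In the reactant O7 joins ring carbon C2 to the allyl chain through C3, and the neighbouring ring carbon C5 bears a hydrogen. Between the two drawn structures C1-C5 forms and C3-O7 breaks. C1-C10 becomes a single bond, while C10-C3 becomes double. In the ring, O7-C2 and C4-C11 rise to double bonds, and C2-C5 and C5-C4 drop to single bonds. In the product C5 carries its hydrogen and the allyl chain, attached through C1.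

The forecaster reasoned that the step would give up the ring's aromatic character and leave the product uphill. It expected the barrier to carry that cost. The sulfonamide group beside C5 should withdraw electrons and raise the barrier slightly. The hydroxyl group should donate electrons into the ring. The forecaster argued that a weak contact between the amide and the hydroxyl group would offer some stabilisation. The developing carbonyl at C2 was thought to be favourable as well. The forecaster concluded that these effects would roughly cancel, and that the barrier would stay close to that of the unsubstituted parent. The forecaster expected both partial bonds to be long at the transition state, with C3-O7 substantially stretched. It reasoned that C1-C5 would be somewhat longer, because the ring carbon should resist pyramidalisation and the sulfonamide group should keep the allyl terminus farther off.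

The source of both energies and geometries is the neural network potential OrbMol v2. Gas-phase electronic energy is meant, counted from the starting minimum. For the step as drawn the calculation finds a barrier that comes to 34.2 kcal/mol. The blind forecast of 37.0 kcal/mol for the barrier lay 2.8 kcal/mol too high. The same step has a reaction energy that comes to 6.5 kcal/mol between the minima at either end. The barrier comes from a single starting conformer.

The bond orders are of Wiberg's kind, from GFN2-xTB. Within the ring the saddle point has a bond order of 1.23 for C2-C5 in the transition structure, a bond order of 1.21 for C5-C4 and a bond order of 1.58 for C4-C11. The allyl chain carries a bond order of 1.47 for C10-C3 and a bond order of 1.46 for C1-C10. The oxygen on the ring has a bond order of 1.46 for O7-C2. The two partial bonds show a bond order of 0.33 for C3-O7 and a bond order of 0.35 for C1-C5.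

For the breaking bond the optimised geometries give a C3-O7 separation of 1.44 Å at the reactant end and C3-O7 measuring 2.04 Å in the transition structure. The guess of 2.15 Å for C3-O7 lay 0.11 Å too long. The forming bond appears with C1-C5 measuring 1.56 Å at the product end and C1-C5 measuring 2.14 Å in the transition state. The guess of 2.35 Å for C1-C5 was 0.21 Å too long. The potential imitates ωB97M-V in def2-TZVPD. To agree with DFT on like steps, the energy of the saddle point was lowered by three tenths of a kcal/mol.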